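`N[C:2]1=[C:6](N)[CH:9](O)[C:8]1=O`

The bonds to be made and broken in this step lie among the four ring carbons C2, C6, C9 and C8: `N[C:2]1=[C:6](N)[CH:9](O)[C:8]1=O>>N[C:2](=[C:8]=O)/[C:6](N)=[CH:9]/O`. By its class are meant the steps of two public data sets, computed anew, that share its pattern of bonds formed, broken and changed in order between the same elements. The reactant is a cyclobutenone whose four-membered carbon ring runs from C2 through C6 and C9 to C8 and closes back on C2. C2 and C6 share the ring's double bond, and each carries an amino group. C9 is the saturated ring carbon, with a hydroxyl group and one hydrogen on it. C8 is the carbonyl carbon, its oxygen outside the ring, and it stands between C9 and C2. Of the four bonds that change, one is cut: C9-C8 breaks, and the ring opens between the carbon bearing the hydroxyl group and the carbonyl carbon. C9-C6, C6-C2 and C8-C2 are all present in the reactant as drawn, and each of the three changes its order alone. C6-C2 drops to a single bond, and the product is an open chain of four carbons, a vinylketene. C8-C2 rises to a double bond, which with the oxygen on C8 makes the ketene unit, and C2 bears its amino group and C6. C9-C6 rises to a double bond, which makes an enol: C6 bears its amino group, C9 bears the hydroxyl group and the hydrogen, and as drawn the hydroxyl group stands trans to C2 across this double bond. Both barriers are electronic energies in the gas phase, counted from the minimum at the reactant end of the path, on geometries from B3LYP-D3(BJ)/def2-SVP. This step's barrier is 23.7 kcal/mol at B3LYP/def2-SVP and 23.1 kcal/mol at B3LYP-D3(BJ)/def2-SVP: it moves by -0.6 kcal/mol. Its class, 40 steps computed alike, has a median of -0.4 kcal/mol for that change, with eight of ten from -0.7 kcal/mol to -0.1 kcal/mol: this step lies inside that span. What to allow for on a next step of this class computed alike: 0.3 kcal/mol around the barrier at B3LYP/def2-SVP with the class's median added, as in eight of ten or more of these steps. For this step the sum is 23.3 kcal/mol and the barrier at B3LYP-D3(BJ)/def2-SVP 23.1 kcal/mol: 0.2 kcal/mol apart, within the allowance; taken as it is, the barrier at B3LYP/def2-SVP misses that at B3LYP-D3(BJ)/def2-SVP by 0.6 kcal/mol; this step is itself among the 40 steps counted.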